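In the six-membered ring of `O=[S@:3]1[CH2:1][C:6](c2ccc(F)cc2)=[CH:5][CH2:8][O:4]1`, a para-fluorophenyl group sits on C6, and the methylene carbon next to it, C1, is bonded to sulfur S3, which also carries a doubly bonded oxygen. The ring double bond joins C6 to C5, C5 carries one hydrogen, and a second methylene carbon, C8, links C5 to the ring oxygen O4, which is bonded to S3. The reaction as drawn is `O=[S@:3]1[CH2:1][C:6](c2ccc(F)cc2)=[CH:5][CH2:8][O:4]1>>O=[S:3]=[O:4].Fc1ccc([C:6](=[CH2:1])[CH:5]=[CH2:8])cc1`. As drawn, from left to right, this step is a retro-hetero-Diels-Alder loss of sulfur dioxide from a sultine to a diene. The left side holds one molecule, the sultine, with S3 drawn in a defined configuration. The right side holds two: sulfur dioxide, `O=[S:3]=[O:4]`, and the diene, `[CH2:8]=[CH:5][C:6](=[CH2:1])c1ccc(F)cc1`, a chain of the four carbons C1, C6, C5 and C8 with the para-fluorophenyl group on inner carbon C6. Two bonds break, C1-S3 and C8-O4. Nothing on the product side joins two atoms that were apart on the left. C1-C6 rises to a double bond, and so does C5-C8, while C6-C5 drops to a single bond. O4-S3 rises to a double bond, and S3 ends up bonded to two oxygens and to no carbon. C1 and C8 are the methylene ends of the diene. The energies are electronic, in the gas phase; reaction energies are differences between the separate, relaxed molecules of the two sides; one set of geometries, optimised at B3LYP-D3(BJ)/def2-SVP, serves both levels. From B3LYP/def2-SVP to B3LYP-D3(BJ)/def2-SVP this step's reaction energy goes from 10.4 kcal/mol to 16.4 kcal/mol, a shift of +6.0 kcal/mol. In this class, with 326 steps counted, the median shift is +7.7 kcal/mol and eight of ten fall between +6.0 kcal/mol and +8.9 kcal/mol; among those counted, this step lies at the lower end of that span. With a further step of this class in hand, the reaction energy at B3LYP-D3(BJ)/def2-SVP is estimated as the one at B3LYP/def2-SVP plus 7.7 kcal/mol; 1.7 kcal/mol is the margin, that span's farthest reach from its median; what the margin covers is the shift's spread among the counted steps, not the error of either level. Applied to this step, the rule turns 10.4 kcal/mol into 18.1 kcal/mol (plus 7.7 kcal/mol); the value computed at B3LYP-D3(BJ)/def2-SVP is 16.4 kcal/mol, a gap of 1.7 kcal/mol, inside the margin. Oxidised sulfur needs a larger basis than def2-SVP. On the same geometries the more reliable ωB97M-V/def2-TZVP gives this step a reaction energy of +9.8 kcal/mol.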